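The question is which bonds change in `C=[C:6]=[NH:9].NC[CH:1]([NH2:3])[CH3:2]>>C=[C:6]([NH2:9])[CH3:2].[H]/[N:3]=[CH:1]/CN` and what correction the barrier of this step carries. In `C=[C:6]=[NH:9]`, C6 carries a terminal methylene group and a double bond to N9, and N9 carries one hydrogen. In `[CH3:2][CH:1]([NH2:3])CN`, a three-carbon chain with two amino groups, C1 carries one hydrogen, the methyl carbon C2, the amino nitrogen N3 and an aminomethyl group, while N3 carries H3 and one further hydrogen. The steps classed with this one are steps that start from two molecules, taken from a public data set and computed anew; they share one pattern of bonds with it: a carbon-carbon bond forms, a hydrogen-nitrogen bond forms, a carbon-carbon bond breaks, a hydrogen-nitrogen bond breaks, a carbon-nitrogen single bond becomes a double bond and a carbon-nitrogen double bond becomes a single bond. The class takes in which changing bonds share an atom and leaves out all else in a structure; in size the members go up to 10 non-hydrogen atoms. Here C1-C2 breaks and C2-C6 forms, which joins the methyl carbon to C6. N3-H3 breaks and N9-H3 forms, which puts H3 on N9. C1-N3 rises to a double bond and C6-N9 drops to a single bond. At the saddle point C1, C2, C6, N9, H3 and N3 form a ring of six atoms. In the product `C=[C:6]([CH3:2])[NH2:9]`, C6 now bears the methyl group of C2 and an amino group at N9, which holds the former H3. In the product `[H]/[N:3]=[CH:1]/CN`, C1 now bears a double bond to N3, and N3 bears one hydrogen. The two barriers told here count from the separated molecules; in this class two molecules meet at the saddle point; all at B3LYP-D3(BJ)/def2-SVP in the gas phase, the geometries and harmonic frequencies too. Zero-point energy is what a molecule's vibrations keep at absolute zero; a barrier takes in its change from starting point to saddle point. This step's barrier goes from 70.4 kcal/mol in electronic energy to 69.8 kcal/mol with zero-point energy: by -0.6 kcal/mol. Counted over 91 of the class's steps, the correction has a median of -1.6 kcal/mol; the middle four fifths reach from -3.0 kcal/mol to -0.1 kcal/mol; the step told here lies inside that range. The rule to carry over: electronic barrier less 1.6 kcal/mol gives the barrier with zero-point energy, within 1.5 kcal/mol for at least four in five counted steps. On this step the rule predicts 68.8 kcal/mol, the calculation finds 69.8 kcal/mol, 1.0 kcal/mol away, inside the margin. On the same geometries the more reliable ωB97M-V/def2-TZVP gives this step an electronic barrier of 79.8 kcal/mol.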